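In `C[C:4](O)([OH:5])[CH:3](O)O` the carbon C4 carries a methyl group, a free hydroxyl group and the oxygen O5, and O5 in turn carries the hydrogen H5. C4 is bonded directly to C3, which carries two hydroxyl groups and one hydrogen, so four oxygens sit on two neighbouring carbons. The partner `[H]/[N:1]=[CH:2]\C` is an imine: N1 carries one hydrogen and is joined by the double bond to C2, which carries a methyl group and one hydrogen. The step as a whole is `C[C:4](O)([OH:5])[CH:3](O)O.[H]/[N:1]=[CH:2]\C>>C[C:4](O)=[O:5].C[CH:2]([NH2:1])[CH:3](O)O`. Read from left to right, two bonds form, C3-C2 and N1-H5, and two break, C3-C4 and H5-O5. C4-O5 rises to a double bond, which gives the carboxylic acid `C[C:4](=[O:5])O`, and C2-N1 drops to a single bond, which gives the amine `C[CH:2]([NH2:1])[CH:3](O)O`. In that amine, C2 keeps its methyl group and now carries C3 with its two hydroxyl groups. The free hydroxyl group on C4 stays in place on the acid. The hydrogen H5 thus passes from O5 to N1, while C3 passes from C4 to C2. The reacting atoms C2, C3, C4, O5, H5 and N1 form a ring of six atoms at the transition state.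

The forecaster reasoned that a carbon bearing two hydroxyl groups would be a poor carbanion equivalent. The forecaster judged that the imine would be a weak acceptor. The forecaster assumed that proton transfer to N1 would have to do much of the work of activating the imine. Both difficulties should raise the barrier. The forecaster argued that carbonyl formation at C4 would push electron density toward C3. It reasoned that cleavage of C3-C4 should therefore run ahead of the new C3-C2 bond. The imine carbon was expected to be the weaker partner. The forecaster concluded that the transition state would be central in overall progress. The path was expected to run in one continuous stage.

Now for the calculation. What follows is electronic energy at B3LYP-D3(BJ)/def2-SVP in the gas phase wherever nothing else is named, with each barrier counted from the complex of the two partners. Throughout, bond orders are Wiberg bond orders in the IAO basis. How high is the transition state? The calculation finds a barrier of 59.7 kcal/mol in electronic energy above the complex of the two partners at B3LYP-D3(BJ)/def2-SVP in the gas phase. Beside it stands a barrier of 68.7 kcal/mol in electronic energy above the complex of the two partners at ωB97M-V/def2-TZVP//B3LYP-D3(BJ)/def2-SVP in the gas phase. On this height, the blind forecast of 38.0 kcal/mol for the barrier in electronic energy above the complex of the two partners at B3LYP-D3(BJ)/def2-SVP in the gas phase lies 21.7 kcal/mol under the calculated value.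

Where on the path does the transition state stand? The transition state lies at 36% of the stretch of the path in which the bonds change. Regarding its position, the blind forecast that the transition state would be central does not hold: judged by how far the bond changes have come, the transition state is late. How do the individual bonds compare at that point? H5-O5 and N1-H5 are about equally far along at the transition state, and N1-H5 is further along than C3-C2 at the transition state.

The next things to inspect are the two bonds to the hydrogen H5 and the two bonds at C3, at a point beyond the transition state. 49% into the stretch of the path in which the bonds change, the electronic energy at B3LYP-D3(BJ)/def2-SVP in the gas phase stands at 54.6 kcal/mol above the complex of the two partners; C3-C2 is 2.45 Å long (bond order 0.44), N1-H5 is 1.03 Å long (0.81), C3-C4 is 2.59 Å long (0.13), H5-O5 is 1.75 Å long (0.08).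

Do the bonds change in one sweep or in sequence? The blind forecast that the path would run in one stage holds: along the path the bonds change in one stage. Along the path H5-O5 and N1-H5 change together, and along the path C3-C2 lags behind N1-H5. At which points of the stretch do the individual bonds reach the midpoint of their change? N1-H5 is half changed at 21% of the stretch of the path in which the bonds change, and C3-C4 is half changed at 31% of that stretch. C3-C2 is half changed at 51% of that stretch. Concerning the two carbon-carbon bonds, the blind forecast that C3-C4 would change before C3-C2 along the path has the numbers leaning in its favour: they put C3-C4 ahead, though not by enough on every measure for a firm call.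

What remains of the old bonds at the far side of the stretch, and how much of the new carbon-carbon bond stands there? 99% into the stretch of the path in which the bonds change, the electronic energy at B3LYP-D3(BJ)/def2-SVP in the gas phase stands at 7.6 kcal/mol above the complex of the two partners; C3-C2 is 1.76 Å long (bond order 0.86), N1-H5 is 1.02 Å long (0.88), C3-C4 is 3.04 Å long (0.00), H5-O5 is 1.91 Å long (0.04). The point at 99% of that stretch is not the path's end: its energy stands 25.5 kcal/mol above the minimum at the product end of the path. The calculation gives a reaction energy in electronic energy between the minima at the two ends of the path at B3LYP-D3(BJ)/def2-SVP in the gas phase that comes to -17.9 kcal/mol.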